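`FC(F)[CH2:4][OH:5].Fc1cc(F)cc([N:7]=[CH2:9])c1`

Two molecules stand on the left of the step. In the alcohol, C4 bears the hydroxyl oxygen O5 with its hydrogen H5, a hydrogen H4 and a difluoromethyl group. In the imine, N7 is doubly bonded to the methylene end C9 and carries a phenyl ring with two fluorines. The reaction as drawn is `FC(F)[CH2:4][OH:5].Fc1cc(F)cc([N:7]=[CH2:9])c1>>FC(F)[CH:4]=[O:5].Fc1cc(F)cc([NH:7][CH3:9])c1`. The step drawn here, read from left to right, is an uncatalysed transfer of two hydrogens from an alcohol to an imine. On the drawing, H4-C9 and H5-N7 form and H4-C4 and O5-H5 break; C4-O5 rises to a double bond and C9-N7 drops to a single bond.

The forecaster reasoned that H5 should pass readily to N7 as a proton. H4 would have to travel from C4 to C9 as a hydride, and that motion was expected to be the expensive part. The forecaster thought that C9 would become a good hydride acceptor only once N7 was being protonated. The forecaster argued that the difluoromethyl group would make H4 a poorer hydride and so raise the barrier. The two fluorines on the ring should help C9 accept the hydride, and the forecaster judged that this would compensate in part. The forecaster judged that this balance would fix the height of the barrier. The step was expected to be roughly thermoneutral, and the forecaster inferred that the transition state should be central. It concluded that both hydrogens would move across a single saddle in one concerted but asynchronous stage, with H5-N7 forming earlier than H4-C4 breaks.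

Now to the calculation. For the energies, the level is B3LYP-D3(BJ)/def2-SVP in the gas phase, the energies are given in electronic energy and a barrier is counted from the complex of the two partners, unless something else is named. For the changes in the bonds, bond orders are Wiberg bond orders in the IAO basis. For H5 and H4, the atoms in transit, the point at 25% of the stretch of the path in which the bonds change has an electronic energy at B3LYP-D3(BJ)/def2-SVP in the gas phase of 26.0 kcal/mol above the complex of the two partners, with 1.68 Å for H4-C9 (bond order 0.16), 1.30 Å for H5-N7 (0.39), 1.16 Å for H4-C4 (0.76), 1.18 Å for O5-H5 (0.49).

Where does the transition state lie? The transition state lies at 37% of the stretch of the path in which the bonds change. The blind forecast that the transition state would be central holds: early or late is judged here by the bond orders: on average the four forming and breaking bonds have come 51% of their way at the transition state (early under 40%, late over 60%), which makes it central; the place on the way, in per cent of the stretch, is a second measure. Bond by bond, at the transition state, H5-N7 is further along than H4-C4, and H4-C4 and H4-C9 are about equally far along at the transition state.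

How high does the transition state stand? The calculation gives a barrier that comes to 36.8 kcal/mol in electronic energy above the complex of the two partners at ωB97M-V/def2-TZVP//B3LYP-D3(BJ)/def2-SVP in the gas phase. The path itself has a barrier that comes to 30.5 kcal/mol in electronic energy above the complex of the two partners at B3LYP-D3(BJ)/def2-SVP in the gas phase. The blind forecast of 30.0 kcal/mol for the barrier in electronic energy above the complex of the two partners at B3LYP-D3(BJ)/def2-SVP in the gas phase came out 0.5 kcal/mol too low, which counts as a hit.

Do the four bonds change together or one after the other? H5-N7 has made half of its change by 30% of the stretch of the path in which the bonds change, and O5-H5 has made half of its change by 30% of that stretch. For H4, H4-C9 has made half of its change by 45% of that stretch, and H4-C4 has made half of its change by 44% of that stretch. Regarding the sequence, the blind forecast that H5-N7 would change before H4-C4 along the path has the numbers leaning in its favour: they put H5-N7 ahead, though not by enough on every measure for a firm call. As to the shape of the path, the forecast that the path would run in one stage holds: along the path the bonds change in one stage.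

Turning to C4 and O5, the atoms that give up H4 and H5, the point at 98% of the stretch of the path in which the bonds change has an electronic energy at B3LYP-D3(BJ)/def2-SVP in the gas phase of 9.3 kcal/mol above the complex of the two partners, with 1.12 Å for H4-C9 (bond order 0.89), 1.01 Å for H5-N7 (0.86), 2.03 Å for H4-C4 (0.05), 1.88 Å for O5-H5 (0.04). At 98% of that stretch the path is not yet at its end: the energy there lies 11.1 kcal/mol above the minimum at the product end of the path. The step has a reaction energy that comes to -1.8 kcal/mol in electronic energy between the minima at the two ends of the path at B3LYP-D3(BJ)/def2-SVP in the gas phase.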